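`CC[N:5]=[N+:4]=[N-:1].c1cncc(C[C:7]#[CH:9])c1>>CC[n:5]1[n:4][n:1][cH:9][c:7]1Cc1cccnc1`

`CC[N:5]=[N+:4]=[N-:1].COC(=O)CC[C:7]#[CH:9]>>CC[n:5]1[n:4][n:1][cH:9][c:7]1CCC(=O)OC`

The two reactions shown share their class: either one, taken from left to right as drawn, is a 1,3-dipolar cycloaddition of an azide to an alkyne.

One group is swapped between the two: the 3-pyridyl member carries a 3-pyridyl ring where the (methoxycarbonyl)methyl member carries a methylene bearing a methyl ester. Left-hand side of each: ethyl azide, with the nitrogen chain N5, N4, N1 and the ethyl on N5, plus a terminal alkyne whose C9 bears hydrogen and whose C7 bears a methylene carbon. Right-hand side of each: one neutral molecule with a ring of five atoms, N5, N4, N1, C9 and C7. Two bonds are new there, N5-C7 and N1-C9, and each closes part of that ring. No bonded pair of atoms comes apart. Gone from the drawing are the triple bond between C7 and C9 and the formal charges on N4 and N1. The swapped group stands on none of the atoms whose bonds change: on both sides it hangs on the methylene carbon attached to C7, one atom removed from C7. On the right-hand side, that methylene sits on ring atom C7, beside N5 and its ethyl.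

Two reaction energies within 1.0 kcal/mol of each other are too close to call; otherwise the more negative one is named as the lower; the reaction energies compared are electronic ones, from the single level B3LYP-D3(BJ)/def2-SVP; either member's reaction energy is a difference between the separate, relaxed molecules of the two sides: right-hand side less left-hand side; the four numbers rest on the structures optimised in the gas phase.

The 3-pyridyl member's reaction energy in the gas phase amounts to -78.2 kcal/mol, the (methoxycarbonyl)methyl member's to -77.2 kcal/mol; neither is named as the lower, since 1.0 kcal/mol is too close to call.

In a conductor-like polarizable continuum model of acetonitrile, -79.8 kcal/mol is computed as the reaction energy of the 3-pyridyl member, -78.6 kcal/mol as that of the (methoxycarbonyl)methyl member; the difference comes to 1.2 kcal/mol, and the lower value belongs to the 3-pyridyl member.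

The difference, the (methoxycarbonyl)methyl member's reaction energy less the 3-pyridyl member's, is what a formal exchange would cost or give: the (methoxycarbonyl)methyl member's reaction forwards together with the 3-pyridyl member's backwards.

The shifts from the gas phase to the conductor-like model of acetonitrile are -1.6 kcal/mol (the 3-pyridyl member) and -1.4 kcal/mol (the (methoxycarbonyl)methyl member): the difference goes from +1.0 kcal/mol to +1.2 kcal/mol, a change of 0.2 kcal/mol.

For 420 counted pairs from 327 reactions of the class, signs aside, the median is 1.2 kcal/mol for a reaction energy's shift and 0.4 kcal/mol for a difference's change, and 1.0 kcal/mol bounds the change in eight pairs out of ten; of 264 pairs with a lower member in the gas phase, that member is still the lower in the conductor-like model of acetonitrile in 215, the other one in 1, and the call is too close in 48; this pair is one of the pairs counted for the class.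

On a further pair from this class, the difference in the gas phase serves as the estimate in the conductor-like model of acetonitrile, to within 1.0 kcal/mol eight times out of ten; in 215 of the 264 ranked pairs the lower member stays the same; single reaction energies are shifted at least twice as much, 1.2 kcal/mol against 0.4 kcal/mol in the median; agreement between the two settings is counted; the accuracy of the continuum model is a separate matter.

Held against that rule, this pair's difference changes by 0.2 kcal/mol, within the rule's 1.0 kcal/mol; in the gas phase no lower member can be named, while in the conductor-like model of acetonitrile the 3-pyridyl member lies lower.

How often such an estimate holds was counted on some computed cases of the class; for further cases it may hold less often.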